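Bonds to make and break in `C[N+:1](=[CH2:5])[CH-:7]/[CH:10]=[C:6](/c1cccc(Cl)c1)[CH3:3]>>C[N:1]([CH3:5])/[CH:7]=[CH:10]\[C:6](c1cccc(Cl)c1)=[CH2:3]`: H3-C5 forms and H3-C3 breaks. The step drawn here, read from left to right, is a [1,6] shift of hydrogen from a methyl group, cis to the dipole on the far carbon of the vinyl group, to the methylene end of a vinyl azomethine ylide, giving an N-methyl-1-aminodiene.

Reactant, read along the chain. N1 carries the positive formal charge and three substituents: a methyl group, a double bond to the methylene carbon C5, and a single bond to C7. C7 bears one hydrogen and the negative formal charge. It is joined by a single bond to C10, and C10 by a double bond to C6. C6 bears the meta-chlorophenyl group and the methyl carbon C3, which holds H3 and two other hydrogens. Worth tracing with a finger: C3 and C5 are the ends of a six-atom chain, C3, C6, C10, C7, N1, C5.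

The product is neutral, with no formal charges. New in it: C3-C6 rises to a double bond, C10-C7 rises to a double bond, C6-C10 drops to a single bond, and N1-C5 drops to a single bond. C5 is now a methyl group, giving N1 two of them, and C3 is a methylene end on C6.

In the steps of this class one molecule passes through the saddle point; either barrier is a height above the reactant at its lowest located minimum; energies, harmonic frequencies and geometries are from B3LYP-D3(BJ)/def2-SVP, gas phase. A barrier with zero-point energy is the electronic barrier plus the change in the energy that vibrations retain at absolute zero. -1.7 kcal/mol: that is the correction of this step, whose barrier is 6.5 kcal/mol in electronic energy and 4.8 kcal/mol with zero-point energy. 127 of this class's steps give a median correction of -1.6 kcal/mol; their middle four fifths span -2.1 kcal/mol to -1.2 kcal/mol; the step told here lies inside that range. A margin of 0.5 kcal/mol around the electronic barrier less 1.6 kcal/mol took in at least four in five of these steps: keep it for a further step. 6.5 kcal/mol less 1.6 kcal/mol leaves 4.9 kcal/mol; computed: 4.8 kcal/mol; the gap, 0.1 kcal/mol, lies inside the margin.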